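Both paths start from the same two molecules, `C/[N+:4]([CH2-:9])=[CH:6]\[C:3](C)=O` and `C1CC1[C:2]#[CH:8]`. The former carries a methyl group on N4. That nitrogen also holds the methylene end C9 and, through a drawn double bond, C6, and C6 bears the acetyl group through C3. The formal charges stand on N4, positive, and on C9, negative. The latter is a terminal alkyne: C2 bears the cyclopropyl group and C8 bears a hydrogen atom. Each path joins the two ends of the nitrogen unit, C6 and C9, to the two alkyne carbons. Each product holds a five-membered ring with one nitrogen atom in it. C2-C8 is drawn as a triple bond in the alkyne and as a double bond in both products, the N4-C6 double bond becomes a single bond, and C6 is a stereocentre in both.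

The paths part over which alkyne carbon meets which end. On the substituted carbon at unsubstituted carbon path, `C/[N+:4]([CH2-:9])=[CH:6]\[C:3](C)=O.C1CC1[C:2]#[CH:8]>>C[N:4]1[CH2:9][C:2](C2CC2)=[CH:8][C@@H:6]1[C:3](C)=O`, the bonds C6-C8 and C9-C2 form, and the product is `CC(=O)[C@H]1C=C(C2CC2)CN1C`. On the substituted carbon at substituted carbon path, `C/[N+:4]([CH2-:9])=[CH:6]\[C:3](C)=O.C1CC1[C:2]#[CH:8]>>C[N:4]1[CH2:9][CH:8]=[C:2](C2CC2)[C@H:6]1[C:3](C)=O`, the bonds C6-C2 and C9-C8 form, and the product is `CC(=O)[C@@H]1C(C2CC2)=CCN1C`. In the former product the ring carbon with the cyclopropyl group is bonded to the methylene carbon, and in the latter to the ring carbon with the acetyl group. Three questions are open. Where on the path does each transition state stand? How high is each barrier, and can the two barriers separate the paths? How evenly do the two new bonds of each path advance?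

Each transition state has the acetyl carbonyl group s-cis to the reacting N4-C6 double bond. Charges and bond orders enter next: bond orders are Wiberg bond orders in the IAO basis and charges are IAO charges, at B3LYP-D3(BJ)/def2-SVP. As for the position along the path, the transition state is early in both paths. What charge do the two alkyne carbons carry at each saddle point? The calculation has C8 with a charge of -0.26 e at the transition state of the substituted carbon at unsubstituted carbon path and C2 with a charge of -0.07 e. The rival path shows C8 with a charge of -0.27 e at the transition state of the substituted carbon at substituted carbon path and C2 with a charge of -0.04 e.

How high do these saddle points stand? For the energies, here the level is ωB97M-V/def2-TZVP//B3LYP-D3(BJ)/def2-SVP in the gas phase, energies are told in electronic energy and a barrier is measured from the separated molecules, save where something else is named. Side by side, the barrier in electronic energy above the separated molecules at ωB97M-V/def2-TZVP//B3LYP-D3(BJ)/def2-SVP in the gas phase on the substituted carbon at unsubstituted carbon path, 6.0 kcal/mol, and that on the substituted carbon at substituted carbon path, 5.1 kcal/mol, are about the same. Put as a gap, the barrier in electronic energy above the separated molecules at ωB97M-V/def2-TZVP//B3LYP-D3(BJ)/def2-SVP in the gas phase of the substituted carbon at substituted carbon path and that of the substituted carbon at unsubstituted carbon path lie 0.9 kcal/mol apart, which counts as about the same. On the fork itself, the substituted carbon at substituted carbon path and the substituted carbon at unsubstituted carbon path lie too close to name a winner.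

What sets the two transition states apart? A good deal of their make-up can be compared directly. The two paths are about the same in the mean share of their change in bond order that the two forming bonds have made, the charge on C6 and the charge on C9, all at the transition state. The balance between the two new bonds is the next thing to ask about. In the computed structures, the synchronicity at the transition state of the substituted carbon at substituted carbon path, 0.77, is smaller than that at the transition state of the substituted carbon at unsubstituted carbon path, 0.91. Bond by bond, C9-C2 and C6-C8 are about equally far along at the transition state of the substituted carbon at unsubstituted carbon path.

The two product rings remain to be compared. For the overall step, the reaction energy in electronic energy between the separate, relaxed molecules of the two sides at ωB97M-V/def2-TZVP//B3LYP-D3(BJ)/def2-SVP in the gas phase on the substituted carbon at unsubstituted carbon path, -74.8 kcal/mol, and that on the substituted carbon at substituted carbon path, -75.5 kcal/mol, are about the same. A second reading of the same two saddle points comes from the method of the geometries, where the barrier in electronic energy above the separated molecules at B3LYP-D3(BJ)/def2-SVP in the gas phase on the substituted carbon at unsubstituted carbon path, 3.4 kcal/mol, is higher than that on the substituted carbon at substituted carbon path, 1.7 kcal/mol.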